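`COC(=O)[N+:6](=[O:8])[O-:1].COC(=O)[CH:3]=[CH2:5]`

Start with what sits on the reacting atoms. The nitrogen N6 carries two oxygens, O1 and O8, and a methoxycarbonyl group. In the alkene, C3 carries an ester group and C5 is a bare methylene end. The reaction as drawn is `COC(=O)[N+:6](=[O:8])[O-:1].COC(=O)[CH:3]=[CH2:5]>>COC(=O)[N:6]1[O:8][CH2:5][C@H:3](C(=O)OC)[O:1]1`. The step drawn here, read from left to right, is a 1,3-dipolar cycloaddition of a nitro compound to an alkene. Two bonds form, O8-C5 and O1-C3, and the product holds a five-membered ring of N6, O8, C5, C3 and O1.

The forecaster reasoned that a nitro group would be a reluctant partner. It thought the nitrogen-oxygen double-bond character would have to be given up to reach the ring. The forecaster expected a poor orbital match on both sides, since both groups would draw electron density away. It concluded that the barrier would be high for a cycloaddition. The forecaster reasoned that two new carbon-oxygen single bonds would come at the cost of the carbon-carbon pi bond and the nitro delocalization. It expected the acyl group on nitrogen to lose some conjugation, and it judged that the step would end moderately downhill.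

Unless something else is named, an energy here is an electronic energy at ωB97M-V/def2-TZVP on geometries from B3LYP-D3(BJ)/def2-SVP in the gas phase, and a barrier is counted from the separated molecules. This step's numbers are for its exo transition state, which lies above the endo one. The climb to the transition state comes to a barrier of 22.8 kcal/mol in electronic energy above the separated molecules at ωB97M-V/def2-TZVP//B3LYP-D3(BJ)/def2-SVP in the gas phase. The blind forecast of 30.0 kcal/mol for the barrier in electronic energy above the separated molecules at ωB97M-V/def2-TZVP//B3LYP-D3(BJ)/def2-SVP in the gas phase came out 7.2 kcal/mol too high.

Next comes a barrier of 23.9 kcal/mol in electronic energy with zero-point energy above the separated molecules at ωB97M-V/def2-TZVP//B3LYP-D3(BJ)/def2-SVP in the gas phase. Enthalpy brings a barrier of 23.3 kcal/mol in enthalpy above the separated molecules at ωB97M-V/def2-TZVP//B3LYP-D3(BJ)/def2-SVP in the gas phase. The free energy of activation is the difference in free energy between the transition state and the starting point, the quantity that governs how fast a step goes. Here the calculation arrives at a barrier of 37.0 kcal/mol in free energy (harmonic, 1 atm) above the separated molecules at ωB97M-V/def2-TZVP//B3LYP-D3(BJ)/def2-SVP in the gas phase. Treating the low modes by Grimme's scheme gives a barrier of 37.8 kcal/mol in free energy (low modes after Grimme, 1 atm) above the separated molecules at ωB97M-V/def2-TZVP//B3LYP-D3(BJ)/def2-SVP in the gas phase. A change of standard state leads to a barrier of 35.1 kcal/mol in free energy (harmonic, 1 M) above the separated molecules at ωB97M-V/def2-TZVP//B3LYP-D3(BJ)/def2-SVP in the gas phase and a barrier of 35.9 kcal/mol in free energy (low modes after Grimme, 1 M) above the separated molecules at ωB97M-V/def2-TZVP//B3LYP-D3(BJ)/def2-SVP in the gas phase.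

All of these count from the separated molecules. The minimum at the reactant end of the path is a starting point of its own. From there the climb is a barrier of 30.4 kcal/mol in electronic energy above the complex of the two partners at ωB97M-V/def2-TZVP//B3LYP-D3(BJ)/def2-SVP in the gas phase. In free energy the same count shows a barrier of 32.4 kcal/mol in free energy (harmonic, 1 atm) above the complex of the two partners at ωB97M-V/def2-TZVP//B3LYP-D3(BJ)/def2-SVP in the gas phase. Counted from the complex of the two partners the barrier in electronic energy at B3LYP-D3(BJ)/def2-SVP in the gas phase is 10.3 kcal/mol higher than counted from the separated molecules. Keep basis-set superposition in mind: with a double-zeta basis, partners that sit close use each other's basis functions, so the complex and the saddle point both come out a few kcal/mol too low relative to the separated molecules.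

Now the far end of the step. The overall change is a reaction energy of -17.8 kcal/mol in electronic energy between the separate, relaxed molecules of the two sides at ωB97M-V/def2-TZVP//B3LYP-D3(BJ)/def2-SVP in the gas phase. The blind forecast of -12.0 kcal/mol for the reaction energy in electronic energy between the separate, relaxed molecules of the two sides at ωB97M-V/def2-TZVP//B3LYP-D3(BJ)/def2-SVP in the gas phase came out 5.8 kcal/mol too high. The path itself has a reaction energy of -8.1 kcal/mol in electronic energy between the minima at the two ends of the path at ωB97M-V/def2-TZVP//B3LYP-D3(BJ)/def2-SVP in the gas phase.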